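Which bonds have to be made, and which change their order, in `N#C/[CH:8]=[CH:2]\[CH:1]=[CH2:6].O=C[CH:3]=[CH2:5]>>N#C[C@@H:8]1[CH:2]=[CH:1][CH2:6][C@H:3](C=O)[CH2:5]1`?

The step drawn here, read from left to right, is a Diels-Alder reaction.

Two bonds form: C6-C3 and C8-C5. No bond breaks outright. C6-C1 drops to a single bond, C2-C8 drops to a single bond and C3-C5 drops to a single bond, while C1-C2 rises to a double bond.

Which molecule supplies which atoms? The diene `[CH2:6]=[CH:1]/[CH:2]=[CH:8]\C#N` supplies the chain of four carbons, running C8, C2, C1, C6. Acrolein, `[CH2:5]=[CH:3]C=O`, supplies the two carbons of its carbon-carbon double bond, C3 and C5.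

What sits at the reacting atoms? C6 is a methylene end, and C8 at the other end of the chain carries one hydrogen and the cyano group. The inner atoms C1 and C2 carry one hydrogen each. As drawn, the cyano group on C8 and the atom C1 on C2 stand cis to one another. In acrolein, C5 is a methylene end, and C3 carries one hydrogen and the formyl group.

What is new in the product? `N#C[C@@H:8]1[CH:2]=[CH:1][CH2:6][C@H:3](C=O)[CH2:5]1` is a cyclohexene, a six-membered carbon ring closed by the two new bonds, with its one ring double bond between C1 and C2. C8 now bears the cyano group and C3 the formyl group, each as a stereocentre, with the methylene C5 between them.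

What shape does the saddle point have? The transition state is exo, with acrolein's carbonyl group s-cis to the reacting C3-C5 double bond, and its reacting atoms form a ring of six atoms.

Counted from the separated molecules: electronic energies, gas phase, geometries from B3LYP-D3(BJ)/def2-SVP throughout. 17.6 kcal/mol at B3LYP-D3(BJ)/def2-SVP, 24.3 kcal/mol at ωB97M-V/def2-TZVP: this step's barrier moves by +6.7 kcal/mol between the two. The 3,831 steps of its class computed alike show +6.7 kcal/mol in the median for that change, eight of ten between +4.2 kcal/mol and +8.0 kcal/mol: this step lies inside that span. What to allow for on a next step of this class computed alike: 2.5 kcal/mol around the barrier at B3LYP-D3(BJ)/def2-SVP with the class's median added, as in eight of ten or more of these steps. Tried on this step: 24.3 kcal/mol expected, 24.3 kcal/mol found at ωB97M-V/def2-TZVP: off by 0.0 kcal/mol, inside the allowance.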